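`COCC[C:5]#[CH:7].C[BH:9]C`

The alkyne carbon C7 carries one hydrogen, and its neighbour C5 carries a two-carbon chain that ends in a methoxy group: `COCC[C:5]#[CH:7].C[BH:9]C>>COCC/[CH:5]=[CH:7]/[B:9](C)C`. The molecule with the triple bond is a terminal alkyne and a methyl ether, with two methylene groups between C5 and the oxygen. Its partner is dimethylborane, in which the boron atom B9 bears two methyl groups and the hydrogen H9. In the reaction, C7-B9 forms at the terminal carbon, C5-H9 forms at the internal carbon, and B9-H9 breaks. The bond between C7 and C5 goes from triple, as drawn, to double. In the product, C7 bears its own hydrogen and the dimethylboryl group, C5 bears the former H9 and the chain, and the boron atom and the chain stand on opposite sides of the new double bond.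

This reaction's class has a card (a summary in numbers, counted over reactions of one class), which rests on 32 reactions of our own computing; each is, as drawn, a hydroboration of an alkyne by a free monomeric borane, boron and hydrogen adding to one side over four centres; all of them pair a terminal alkyne with dimethylborane, or methoxyethyne with catecholborane; for each the path counted is the one that forms the new stereogenic double bond in the (E) form. A barrier counts from the separated molecules; all energies are electronic, at ωB97M-V/def2-TZVP//B3LYP-D3(BJ)/def2-SVP in the gas phase. With 1.6 kcal/mol as their median, eight of ten of the card's barriers fall between 0.0 kcal/mol and 3.4 kcal/mol. How far the median of the others carries as an estimate, the members show: left out in turn and given it, they are missed by 1.6 kcal/mol on the mean; for 84% of them it lies within two kcal/mol. This reaction's own estimate, made without it, is 1.6 kcal/mol. This reaction's barrier from the calculation itself is 1.6 kcal/mol. Of the card's barriers eight in ten fill a range, and this one lies inside it. The estimate came out exactly right, to the tenth; the card's mean error is 1.6 kcal/mol. At the saddle point, C7-B9 measures 1.74 Å to 1.82 Å in eight of ten of the card's reactions, 1.77 Å by the card's estimate and 1.75 Å in the calculation; C5-H9 measures 1.85 Å to 1.97 Å in eight of ten of the card's reactions, 1.87 Å by the card's estimate and 1.85 Å in the calculation; B9-H9 measures 1.23 Å to 1.25 Å in eight of ten of the card's reactions, 1.25 Å by the card's estimate and 1.25 Å in the calculation.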